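Question: the ring of `C[c:9]1[n:8][nH][c:6](C)[c:2]1C` can close a bond across itself along two written paths; do the two differ in their barriers?

Start with the groups on the reacting atoms. The starting ring has five members, three carbons and two nitrogens. C9, C2 and C6 each carry a methyl group. N8 is a ring nitrogen that bears no hydrogen and is bonded to C9. Its neighbour on the other side is the nitrogen of the N-H bond, which in turn is bonded to C6. C2 sits between C9 and C6.

Both paths change the same bonds. C6-N8 forms across the ring, and this new bond makes a ring of three atoms out of C6, N8 and the nitrogen that carries hydrogen. The remaining atoms, C9 and C2, form a four-membered ring with C6 and N8. Path 1 is written as `C[c:9]1[n:8][nH][c:6](C)[c:2]1C>>C[C:9]1=[C:2](C)[C@:6]2(C)N[N:8]12` and ends at `C[C:9]1=[C:2](C)[C@:6]2(C)N[N:8]12`. Path 2 ends at `C[C:9]1=[C:2](C)[C:6]2(C)N[N:8]12`. In the product C6 holds four different neighbours: its methyl group, the nitrogen with hydrogen, C2 and N8. The two product drawings differ in one point only: path 1 names a configuration at C6, and path 2 leaves it open. The two paths are one and the same reaction, which gives both enantiomers, and any gap between their numbers comes only from the shapes of the structures computed, not from the hand or stereo mark drawn.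

What would one expect from these structures alone? The forecaster reasoned that the starting ring has no stereocentre and that its two sides should be mirror images of each other. Closure on one side would give one mirror-image form of the product, and closure on the other side would give the other. The forecaster argued that the two transition states should then be mirror images with identical energy. A product drawn without a descriptor was expected to settle on one of these two forms. The forecaster held that the methyl groups and the N-H bond would leave this symmetry intact, and it expected any remaining gap to be numerical noise.

Now to the transition states, where the reacting atoms C6, C2, C9 and N8 form the four-membered ring on each path, while the ring of three atoms runs through C6, N8 and the nitrogen that carries hydrogen. For the wording that follows, by bond order is meant the Wiberg bond order in the IAO basis, by charge the IAO charge, at B3LYP-D3(BJ)/def2-SVP. On the position along the path, the transition state is early in both paths. Set side by side, the two paths are about the same in the share of its change in bond order that C6-N8 has made, the charge on C6 and the charge on N8, all at the transition state.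

For the energies, what follows is electronic energy at ωB97M-V/def2-TZVP on geometries from B3LYP-D3(BJ)/def2-SVP in the gas phase wherever nothing else is named, with each barrier counted from the minimum at the reactant end of the path. On the forecast, the blind forecast that the two barriers would come out about the same holds: the barrier in electronic energy above the minimum at the reactant end of the path at ωB97M-V/def2-TZVP//B3LYP-D3(BJ)/def2-SVP in the gas phase on path 1, 101.6 kcal/mol, and that on path 2, 101.6 kcal/mol, are about the same. At the level of the geometries the calculation gives a barrier on path 1 of 106.8 kcal/mol in electronic energy above the minimum at the reactant end of the path at B3LYP-D3(BJ)/def2-SVP in the gas phase. Its counterpart is a barrier on path 2 of 106.8 kcal/mol in electronic energy above the minimum at the reactant end of the path at B3LYP-D3(BJ)/def2-SVP in the gas phase. For the ends of the paths, the reaction energy in electronic energy between the minima at the two ends of the path at ωB97M-V/def2-TZVP//B3LYP-D3(BJ)/def2-SVP in the gas phase on path 1, 74.3 kcal/mol, and that on path 2, 74.3 kcal/mol, are about the same. For the gap the calculation gives this result: the barrier in electronic energy above the minimum at the reactant end of the path at ωB97M-V/def2-TZVP//B3LYP-D3(BJ)/def2-SVP in the gas phase of path 2 and that of path 1 lie 0.0 kcal/mol apart, which counts as about the same. The answer to the question is that path 1 and path 2 have about the same barrier, and since they are the same reaction, there is no winner to name.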